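`C1OC[C@@H:2]([OH:3])[CH2:9]1`

The ring of four reacting atoms at the saddle point consists of C2, O3, H3 and C9, in the step `C1OC[C@@H:2]([OH:3])[CH2:9]1>>C(OC[CH:2]=[O:3])[CH3:9]`. A carbon-hydrogen bond forms, a carbon-carbon bond breaks, a hydrogen-oxygen bond breaks and a carbon-oxygen single bond becomes a double bond: this step and the other members of its class, steps that start from one molecule, taken from two public data sets and computed anew, share this pattern of bonds. The class takes in which changing bonds share an atom and leaves out all else in a structure; in size the members go up to 10 non-hydrogen atoms. The reactant is a tetrahydrofuran that carries a hydroxyl group on C2: a saturated five-membered ring of four carbons and one oxygen. C2 is the one stereocentre as drawn. Besides O3 and C9, it bears one hydrogen and a methylene group bonded to the ring oxygen. C9 is itself a methylene carbon, and its other ring neighbour is a second methylene group, bonded to the ring oxygen from the other side. O3 bears H3 and is singly bonded to C2. The molecule is neutral, with no formal charge on any atom. In the step, O3-H3 breaks and C9-H3 forms, which carries H3 from the oxygen to C9. C2-C9 breaks, and the five-membered ring opens. O3-C2 rises to a double bond. The product is ethoxyacetaldehyde, an open chain in which C9 is now the carbon of a methyl group and C2, still bearing its hydrogen, is the carbon of an aldehyde group. Both barriers count from the minimum at the reactant end of the path, at B3LYP-D3(BJ)/def2-SVP in the gas phase, with geometries and harmonic frequencies of that level; in this class one molecule passes through the saddle point. No vibration is ever at rest; what all of them keep at absolute zero is the zero-point energy, and its change enters the barrier. In electronic energy the barrier is 85.7 kcal/mol, with zero-point energy 80.2 kcal/mol: this step's correction comes to -5.5 kcal/mol. The class is counted over 191 steps: their median correction is -4.9 kcal/mol, and four in five of them fall between -5.7 kcal/mol and -3.9 kcal/mol; the step told here lies inside that range. On a further step of the class take 4.9 kcal/mol off the electronic barrier and keep a margin of 1.0 kcal/mol: that held in at least four of five counted steps. For this step the median correction gives 80.8 kcal/mol, the computed barrier 80.2 kcal/mol: a gap of 0.6 kcal/mol, inside the margin.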